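Student: How high is the barrier when this five-membered ring splits off ethylene, and how close does a guess from the structures alone come?

Let us start with what the forecaster could see and what was hidden. It had the drawn structures, the list of bonds that change, the level and the medium. It had no energy, no length and no bond order from the calculation.

The reactant is `C[CH:8]1[N:1](N)[O:7][CH2:4][CH2:9]1`, a saturated ring of five atoms in which N1 is joined to O7 and to C8. N1 carries an amino group and C8 a methyl group. In the step C8-C9 breaks and C4-O7 breaks, so the ring falls into two fragments. One is `C/[CH:8]=[N+:1](\N)[O-:7]`, drawn with a formal positive charge on N1 and a formal negative charge on O7. The other is ethylene, `[CH2:4]=[CH2:9]`. Written out whole, the reaction is `C[CH:8]1[N:1](N)[O:7][CH2:4][CH2:9]1>>C/[CH:8]=[N+:1](\N)[O-:7].[CH2:4]=[CH2:9]`.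

Now the reasoning from the structures. The forecaster reasoned that the reverse of this step trades two pi bonds for two sigma bonds and should run strongly downhill. It reasoned that the fragmentation would therefore have to pay the whole reaction energy and the barrier of the reverse step on top. The forecaster thought that the amino group on N1 and the methyl group on C8 would ease the climb somewhat, but it expected the step to stay expensive. For the geometry, both breaking bonds were expected to be stretched but still in contact, since the new pi bonds would need overlap to start. The forecaster argued that the carbon-carbon bond starts out longer, so it expected C8-C9 to be the longer of the two gaps at the saddle point. An uphill step, it reasoned, should have a transition state that looks like the products.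

What does the calculation give? On the course of the path, the path runs in one stage. The ring begins with a C8-C9 distance of 1.54 Å at the reactant end of the path and a C4-O7 distance of 1.44 Å. At the saddle point the calculation gives lengths of 2.17 Å for C8-C9 and 2.16 Å for C4-O7 at the transition state. A word on terms: by bond order is meant the Wiberg bond order in the IAO basis, by charge the IAO charge, at B3LYP-D3(BJ)/def2-SVP. In that measure, C8-C9 has made 61% of its change in bond order at the transition state, and C4-O7 has made 66% of its change in bond order. The bond within the departing ethylene shows a C4-C9 bond order of 1.58, and the remaining fragment shows a C8-N1 bond order of 1.33 and an N1-O7 bond order of 1.23.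

For the energies a convention comes in: energies are given in electronic energy at ωB97M-V/def2-TZVP//B3LYP-D3(BJ)/def2-SVP in the gas phase, unless something else is named, and a barrier is counted from the minimum at the reactant end of the path. The calculation gives a barrier of 47.4 kcal/mol in electronic energy above the minimum at the reactant end of the path at ωB97M-V/def2-TZVP//B3LYP-D3(BJ)/def2-SVP in the gas phase. For the whole step it gives a reaction energy of 31.7 kcal/mol in electronic energy between the minima at the two ends of the path at ωB97M-V/def2-TZVP//B3LYP-D3(BJ)/def2-SVP in the gas phase.

Now the verdicts, item by item. On the carbon-carbon gap: the blind forecast of 2.25 Å for C8-C9 at the transition state came out 0.08 Å too long, which counts as a hit. On the carbon-oxygen gap: the forecast of 2.15 Å for C4-O7 came out 0.01 Å too short, which counts as a hit. On the position of the saddle point: the blind forecast that the transition state would be late holds: the saddle point is late. On the height of the climb: the blind forecast of 37.0 kcal/mol for the barrier in electronic energy above the minimum at the reactant end of the path at ωB97M-V/def2-TZVP//B3LYP-D3(BJ)/def2-SVP in the gas phase came out 10.4 kcal/mol too low.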